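The reaction `N#[C:5][C@H:3](O)[C:1](N)=[O:4]>>N#[C:5][O:4]/[C:1](N)=[CH:3]/O` requires one new bond, C5-O4, and the loss of one, C3-C5. The class of this step gathers steps that start from one molecule, drawn from two public data sets and recomputed at one level, in each of which, as here, a carbon-oxygen bond forms, a carbon-carbon bond breaks, a carbon-carbon single bond becomes a double bond and a carbon-oxygen double bond becomes a single bond. Membership goes by the changing bonds and by which of them share an atom, not by what else the molecule bears; the largest member has 10 non-hydrogen atoms. The reactant is an open-chain molecule of seven non-hydrogen atoms, with C3 as its one stereocentre. C3 bears a hydrogen atom, a hydroxyl group, the cyano carbon C5 and the carbonyl carbon C1 of a primary amide group. C1 carries the amino group of that amide and is double-bonded to the carbonyl oxygen O4, while C5 is triple-bonded to its nitrogen atom. On the way to the product, C3-C1 rises to a double bond and C1-O4 drops to a single bond. At the saddle point the reacting atoms C1, C3, O4 and C5 form a ring of four atoms. The product is again open-chain, and what is new in it is the carbon-carbon double bond C3-C1 and the oxygen bridge in which O4 links C1 to the cyano carbon C5. C1 now bears the amino group and O4. C3 bears the hydrogen atom and the hydroxyl group, which stands trans to O4 across the double bond as drawn, so C3 is no longer a stereocentre. In this class one molecule passes through the saddle point; its barriers here are measured from the minimum at the reactant end of the path, at B3LYP-D3(BJ)/def2-SVP, gas phase, on that level's own geometries and harmonic frequencies. Vibrations keep half a quantum each even at absolute zero: the zero-point energy; its change on the way to the saddle point goes into the barrier. This step's barrier goes from 80.7 kcal/mol in electronic energy to 78.9 kcal/mol with zero-point energy: by -1.8 kcal/mol. In the 244 steps counted for this class the median correction is -2.4 kcal/mol, four in five from -3.3 kcal/mol to -1.3 kcal/mol; this step's correction lies inside that range. With only the electronic barrier of a further step in hand: take off 2.4 kcal/mol, keep 1.1 kcal/mol as margin; at least four of five counted steps lay inside. Applied here the rule yields 78.3 kcal/mol, the calculation 78.9 kcal/mol; that leaves 0.6 kcal/mol, which is inside the margin.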